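Student: In `COC(=O)C[C:2]1=[CH:8][CH2:7]O[CH2:6]1>>COC(=O)C[c:2]1[cH:8][cH:7]o[cH:6]1.[H][H]`, what has to change between the named atoms, and how far does the barrier of this step depend on the kind of calculation?

Tutor: Start with the bonds. H7-H6 has to form, and H7-C7 and C6-H6 have to break. As drawn, from left to right, this step is a loss of dihydrogen from a five-membered ring (a 1,4-elimination across the ring). Now take the reactant, `COC(=O)C[C:2]1=[CH:8][CH2:7]O[CH2:6]1`, and walk round it. It is a dihydrofuran, and its ring has five members: C2, C8, C7, C6 and an oxygen atom that carries no label of its own. C2 holds the double bond to C8, C8 is bonded to C7, C7 to the oxygen, the oxygen to C6, and C6 back to C2. C7 and C6 are the two methylene carbons of the ring, and each is bonded directly to the oxygen. Each bears two hydrogens: H7 is one of the pair on C7, and H6 is one of the pair on C6. C8 bears one hydrogen, which stays where it is. C2 bears no hydrogen. Its substituent is the side chain, a methylene group leading to the methyl ester group. Three carbon-carbon bonds in the ring change as well. C7-C8 rises to a double bond, C2-C6 rises to a double bond, and C8-C2 drops to a single bond. The products are dihydrogen, `[H][H]`, and the furan `COC(=O)C[c:2]1[cH:8][cH:7]o[cH:6]1`, whose ring now holds two carbon-carbon double bonds, with a single hydrogen on each of C7 and C6 and the side chain still on C2.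

Counted from the reactant at its lowest located minimum: electronic energies, gas phase, geometries from B3LYP-D3(BJ)/def2-SVP throughout. 51.7 kcal/mol at B3LYP-D3(BJ)/def2-SVP, 53.0 kcal/mol at B3LYP-D3(BJ)/def2-TZVP: this step's barrier moves by +1.3 kcal/mol between the two. Among the 149 steps of its class computed alike the median move is +0.9 kcal/mol; between +0.3 kcal/mol and +1.7 kcal/mol lie eight of ten: this step lies inside that span. For a next step of this class computed alike: add the class's median to the barrier at B3LYP-D3(BJ)/def2-SVP and allow for 0.8 kcal/mol: so near the sum came to the barrier at B3LYP-D3(BJ)/def2-TZVP in eight of ten or more of these steps. On this step itself 51.7 kcal/mol with the median added gives 52.6 kcal/mol, 0.4 kcal/mol from the 53.0 kcal/mol at B3LYP-D3(BJ)/def2-TZVP: within that allowance.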